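The two reactants are the enol `C/[CH:6]=[CH:5]/O` and the imidate `[H]/N=[C:3](/C)[O:2]C`. In the enol, C5 bears the hydroxyl group and C6 bears a methyl group, and the two carbons are drawn with a double bond between them. In the imidate, C3 is doubly bonded to a nitrogen that carries a hydrogen, and it also bears a methyl group and the methoxy oxygen O2. The product `[H]/N=[C:3](/C)[CH:5](O)[CH:6](C)[O:2]C` is one molecule. Set beside the reactants, it shows what has to change. C3-C5 forms and O2-C6 forms. C3-O2 breaks, and C5-C6 drops to a single bond. The methoxy group thus sits on C6 in the product, while the imine carbon is attached to the carbon that bears the hydroxyl group. The four reacting atoms make up a ring of four atoms at the transition state.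

From the structures alone, the forecaster reasoned that a single bond adding to a double bond in so small a ring gets no help from orbital symmetry. It reasoned that the polarities of the partners are mismatched, so that a charge-separated form should offer no support. The forecaster pictured C3 as electrophilic and C6 as the nucleophilic carbon of the enol, whereas the new carbon-carbon bond would join C3 to C5. The methoxy oxygen was thought to be a poor leaving group. The barrier was therefore expected to be high. For the geometry, the forecaster argued that carbon-carbon bonds form late in rings of this kind, so that C3-C5 should still be long. The breaking bond was expected to be strongly stretched, and the forecaster concluded that C3-O2 would have the greater share of its change.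

The energies are electronic energies at B3LYP-D3/TZVP in the gas phase, each side as the set optimised it, each molecule on its own: the energies and the saddle point come from the RGD1 data set, which assigned the saddle point to this reaction with a trained classifier and reports no path followed from it at a DFT level. Ours are the bond orders (Wiberg, IAO basis) and the IAO charges, at B3LYP-D3(BJ)/def2-SVP on the set's geometries.

The optimised saddle point has 1.83 Å for C3-C5 and 1.98 Å for O2-C6 and 1.64 Å for C3-O2 at the transition state. For the new carbon-carbon bond, the forecast of 2.15 Å for C3-C5 is 0.32 Å longer than the calculated value. The forecast of 2.00 Å for C3-O2 is 0.36 Å longer than the calculated value. How far has each bond come? In bond orders the ring shows a bond order of 0.56 for C3-C5 and a bond order of 0.63 for C3-O2. Turning to these two bonds: the forecast that C3-O2 would be further along than C3-C5 at the transition state does not hold: at the transition state, C3-C5 is further along than C3-O2; by the shares of their change, 59% for C3-C5 and 40% for C3-O2. For the second new bond, O2-C6 stands at 36% of its change in bond order. The former double bond of the enol keeps a bond order of 1.23 for C5-C6. As to the place of the whole structure between the two sides, the saddle point is central.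

How high is the climb? The calculation gives a barrier of 57.4 kcal/mol above the separate reactants. On that height: the blind forecast of 48.0 kcal/mol for the barrier lies 9.4 kcal/mol under the calculated value. The comparison of the two sides yields a reaction energy that comes to -13.2 kcal/mol. The way back to enol and imidate faces a 70.6 kcal/mol reverse barrier above the product.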